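Bonds to make and break, by label, in `COc1cccc([S@@:2](=[O:9])[S:1][CH:6](C)C)c1>>COc1cccc([S:2][OH:9])c1.C[C:6](C)=[S:1]`. The step drawn here, read from left to right, is a syn elimination of a thiosulfinate over five centres, giving a thiocarbonyl compound and a sulfenic acid. H6-O9 forms, H6-C6 breaks and S1-S2 breaks. H6 passes from C6 to O9. C6-S1 rises to a double bond and S2-O9 drops to a single bond. The reactant `COc1cccc([S@@:2](=[O:9])[S:1][CH:6](C)C)c1` is the thiosulfinate: S2 carries the aryl ring, O9 and S1, and is drawn as a stereocentre. The aryl ring has a methoxy group meta to S2. S1 is joined to S2 and C6. C6 carries two methyl groups and H6. The sulfenic acid `COc1cccc([S:2][OH:9])c1` has the aryl ring and O9 on S2, and the former H6 on O9. The thiocarbonyl compound `C[C:6](C)=[S:1]` has the two methyl groups on C6. At the saddle point the reacting atoms H6, C6, S1, S2 and O9 form a ring of five atoms. Every structure stays as optimised in the gas phase; a solvent model changes the energy alone; the barriers told here are electronic energies, all at B3LYP-D3(BJ)/def2-SVP; every barrier is taken from the reactant at its lowest located minimum. For this step the calculation gives a barrier of 18.5 kcal/mol in a conductor-like polarizable continuum model of acetonitrile and of 17.9 kcal/mol in the SMD (solvation model based on density) continuum model of acetonitrile, and the shift is -0.6 kcal/mol. In the class as counted, 96 steps, the shifts centre on a median of -0.5 kcal/mol, with eight of ten inside -0.7 kcal/mol to -0.3 kcal/mol; this step, itself not counted, lies within that span. For a further step that belongs to this class, its barrier in the conductor-like model of acetonitrile less 0.5 kcal/mol stands for the one in the SMD model of acetonitrile; the margin on that is 0.2 kcal/mol, the span's greatest distance from the median; the margin tells how well the one model's barrier can stand in for the other's, nothing on either model's accuracy. This step's barrier by the rule is 18.5 kcal/mol less 0.5 kcal/mol, which is 18.0 kcal/mol, and the calculation in the SMD model of acetonitrile has 17.9 kcal/mol, so that 0.1 kcal/mol lies between the two, inside the margin; with nothing taken off the gap would be 0.6 kcal/mol. The def2-SVP basis is too small for the bonds of oxidised sulfur. On the same geometries the more reliable ωB97M-V/def2-TZVP puts this step's gas-phase barrier 12.4 kcal/mol higher than B3LYP-D3(BJ)/def2-SVP does.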